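How high is the barrier when a methyl radical adds to this ring, and how close are the two carbons at the saddle point?

Let us begin with what the forecaster could see. It could see the drawn structures and the bonds that change, and it could see no number from the calculation. Here is the reaction as drawn: `[nH]1c(nc(-c2cc(OC)c(OC)cc2)c1-c1[cH:6][cH:5][c:2](c(c1)OC)OC)SCC.[CH3:7]>>c1(-c2cc(c(OC)cc2)OC)c(C2[CH:6][C@H:5]([C:2](=C(C=2)OC)OC)[CH3:7])[nH]c(n1)SCC`. The change drawn is an addition of a small carbon radical to a carbon of a six-membered aromatic ring.

Read the drawing slowly. The substrate is an imidazole that carries an ethylthio group and two dimethoxyphenyl rings. In one of those rings, C2 bears a methoxy group, while C5 and C6 each bear a hydrogen. C5 lies between C2 and C6. C7 is the carbon of the methyl radical. One bond forms, C5-C7. In the product C5 carries the methyl group and a hydrogen, and the unpaired electron is drawn on C6.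

The forecaster reasoned that the new carbon-carbon bond would be offset in part by the lost aromatic stabilization. It concluded that the transition state should be early and that the methyl carbon should stand far from C5. The forecaster reasoned from the barrier that a methyl radical should meet at a plain benzene ring. The forecaster thought that addition at C5 would put spin on C2 and that the methoxy oxygen there would give slight stabilization. It expected a small penalty from that same methoxy group next to the incoming methyl. The forecaster judged that these two effects should largely cancel and that the barrier should lie a little under the plain-ring value. It expected the forming bond to have a length typical of an early radical addition.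

Now to the calculation. From here on, energies are gas-phase electronic energy, counted from the isolated molecules. Behind both geometries and energies stands a neural network potential named OrbMol v2.

For the step as a whole there is a -14.4 kcal/mol reaction energy, between the separated, relaxed molecules of both sides. The height you asked about comes to a barrier of 9.2 kcal/mol. The blind guess of 8.0 kcal/mol for the barrier lay 1.2 kcal/mol too low. One starting conformer lies behind the barrier.

Now turn to the ring around C5. In the reactant the computation gives a C6-C5 distance of 1.40 Å at the reactant end and C5-C2 at 1.38 Å at the path's start. On the other side stand C6-C5 at 1.50 Å in the path's last minimum, C5-C2 at 1.50 Å in the path's last minimum and C5-C7 at 1.55 Å at the end of the path. Between these pictures stands C6-C5 at 1.42 Å at the transition state, with C5-C2 measuring 1.41 Å in the transition state and C5-C7 at 2.16 Å in the transition structure. The guess of 2.30 Å for C5-C7 proved 0.14 Å too long. The potential was built to copy ωB97M-V in def2-TZVPD. The energy of the separated reactants was raised by four tenths of a kcal/mol, to agree with DFT on related steps.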